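`CC(C)O[C@@H]1C[C@H:8]2[N:9]=[N:4][C@:2]1(C)[N:1]=[N:3]2`

The structures as drawn place a methyl group on bridgehead C2 and an isopropoxy group on the ring carbon next to C2. The other bridgehead, C8, carries a hydrogen and is joined to a ring methylene, which links it to the carbon bearing the isopropoxy group. N1-N3 and N9-N4 are drawn as double bonds, and each of the two spans the bridgeheads. Written out, the step is `CC(C)O[C@@H]1C[C@H:8]2[N:9]=[N:4][C@:2]1(C)[N:1]=[N:3]2>>CC(C)O[C@@H]1C[CH:8]=[N:9][N:4]=[C:2]1C.[N:3]#[N:1]`. The step drawn here, read from left to right, is a retro-Diels-Alder loss of dinitrogen from the bicyclic adduct of an azine and an alkene.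

C2-N1 and N3-C8 break, and N1-N3 rises to a triple bond in the departing dinitrogen. The organic product keeps a six-membered ring. In that ring C2-N4 and C8-N9 rise to double bonds, and N9-N4 drops to a single bond.

The saddle point of this step and the minima on both sides were optimised at B3LYP-D3(BJ)/def2-SVP in gas phase; each other level here is a single point on those geometries. How high is the barrier to this loss of dinitrogen, what does each level give for it, and what reaction energy goes with each? Unless something else is named, an energy here is an electronic energy at B3LYP-D3(BJ)/def2-SVP in the gas phase, and a barrier is counted from the reactant at its lowest located minimum.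

The path from the bicyclic adduct to the saddle point meets an 8.9 kcal/mol barrier in electronic energy above the reactant at its lowest located minimum at B3LYP-D3(BJ)/def2-SVP in the gas phase. The first single point, on the original basis set, returns an 8.5 kcal/mol barrier in electronic energy above the reactant at its lowest located minimum at B3LYP/def2-SVP//B3LYP-D3(BJ)/def2-SVP in the gas phase. A second single point, with the basis set changed, yields a 7.7 kcal/mol barrier in electronic energy above the reactant at its lowest located minimum at B3LYP-D3(BJ)/def2-TZVP//B3LYP-D3(BJ)/def2-SVP in the gas phase. A third, with another functional on the original basis set, supplies a 13.1 kcal/mol barrier in electronic energy above the reactant at its lowest located minimum at ωB97X-D/def2-SVP//B3LYP-D3(BJ)/def2-SVP in the gas phase. The fourth, with that functional on the second basis set, gives a 12.2 kcal/mol barrier in electronic energy above the reactant at its lowest located minimum at ωB97X-D/def2-TZVP//B3LYP-D3(BJ)/def2-SVP in the gas phase. The fifth, with a third functional, delivers an 11.8 kcal/mol barrier in electronic energy above the reactant at its lowest located minimum at ωB97M-V/def2-TZVP//B3LYP-D3(BJ)/def2-SVP in the gas phase.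

Now the two sides of the equation, taken in the same sequence. The step as drawn carries a reaction energy in electronic energy between the separate, relaxed molecules of the two sides at B3LYP-D3(BJ)/def2-SVP in the gas phase that comes to -32.5 kcal/mol. The first single point assigns it a reaction energy in electronic energy between the separate, relaxed molecules of the two sides at B3LYP/def2-SVP//B3LYP-D3(BJ)/def2-SVP in the gas phase that comes to -38.1 kcal/mol. The second assigns it a reaction energy in electronic energy between the separate, relaxed molecules of the two sides at B3LYP-D3(BJ)/def2-TZVP//B3LYP-D3(BJ)/def2-SVP in the gas phase that comes to -37.4 kcal/mol. From the third comes a reaction energy in electronic energy between the separate, relaxed molecules of the two sides at ωB97X-D/def2-SVP//B3LYP-D3(BJ)/def2-SVP in the gas phase that comes to -31.5 kcal/mol. From the fourth comes a reaction energy in electronic energy between the separate, relaxed molecules of the two sides at ωB97X-D/def2-TZVP//B3LYP-D3(BJ)/def2-SVP in the gas phase that comes to -35.9 kcal/mol. The fifth closes the series with a reaction energy in electronic energy between the separate, relaxed molecules of the two sides at ωB97M-V/def2-TZVP//B3LYP-D3(BJ)/def2-SVP in the gas phase that comes to -35.6 kcal/mol.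

How far does each single point stand from the barrier at the level of the optimisation? For the first single point, in electronic energy in the gas phase, the change from B3LYP-D3(BJ)/def2-SVP to B3LYP/def2-SVP//B3LYP-D3(BJ)/def2-SVP moves the barrier, counted from the reactant at its lowest located minimum, by 0.4 kcal/mol, which counts as about the same. For the second, in electronic energy in the gas phase, the change from B3LYP-D3(BJ)/def2-SVP to B3LYP-D3(BJ)/def2-TZVP//B3LYP-D3(BJ)/def2-SVP lowers the barrier, counted from the reactant at its lowest located minimum, by 1.2 kcal/mol. For the third, in electronic energy in the gas phase, the change from B3LYP-D3(BJ)/def2-SVP to ωB97X-D/def2-SVP//B3LYP-D3(BJ)/def2-SVP raises the barrier, counted from the reactant at its lowest located minimum, by 4.2 kcal/mol. For the fourth, in electronic energy in the gas phase, the change from B3LYP-D3(BJ)/def2-SVP to ωB97X-D/def2-TZVP//B3LYP-D3(BJ)/def2-SVP raises the barrier, counted from the reactant at its lowest located minimum, by 3.3 kcal/mol. For the fifth, in electronic energy in the gas phase, the change from B3LYP-D3(BJ)/def2-SVP to ωB97M-V/def2-TZVP//B3LYP-D3(BJ)/def2-SVP raises the barrier, counted from the reactant at its lowest located minimum, by 2.9 kcal/mol.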